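Bonds to make and break, by atom label, straight from the drawing: `C/[CH:5]=[C:7](/C)[O:1][B:6](C)C.FC[CH:2]=[O:9]>>C[C@H:5]([C:7](C)=[O:1])[C@@H:2](CF)[O:9][B:6](C)C`. As drawn, from left to right, this step is an aldol addition of a boron enolate to an aldehyde over a ring of six in which boron passes from the enolate's oxygen to the aldehyde's.

New on the product side are C5-C2 and B6-O9; gone is O1-B6. The left side holds two molecules. One is the enolate, in which C5 and C7 share a double bond and O1 links C7 to B6. B6 carries two methyl groups, and C5 and C7 carry one methyl group each. The double bond at C5 is drawn with one definite geometry. The other molecule is the aldehyde, in which C2 is double-bonded to O9 and carries a fluoromethyl group. The right side holds one molecule, a ketone at C7 with the boron on O9. C7-O1 rises to a double bond, while C5-C7 and O9-C2 each drop to a single bond. O1, the enolate's oxygen, is now the ketone oxygen, and O9, the aldehyde's oxygen, is the one bonded to boron. The carbon chain of the product runs through C7, C5 and C2. C5 and C2 are both stereocentres in the product, each drawn with one definite configuration. The ring of six named above runs through O1, C7, C5, C2, O9 and B6. No atom on either side carries a formal charge.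

Both reaction energies are differences between the separate, relaxed molecules of the two sides, product side less reactant side; in this class two molecules become one; a single level serves throughout, B3LYP-D3(BJ)/def2-SVP in the gas phase, for geometries and harmonic frequencies too; 298.15 K, every species an ideal gas at 1 atm; the entropy term means minus the temperature times the entropy of the product side less that of the reactant side, so lost entropy shows as a plus. This step's reaction energy is -33.1 kcal/mol in electronic energy and -15.6 kcal/mol in free energy: a correction of +17.5 kcal/mol. +14.1 kcal/mol is the entropy term by itself: two freely moving molecules have become one, which trades translation and rotation for vibration; beside the entropy term stands +3.4 kcal/mol of zero-point energy and thermal enthalpy. Over 30,148 computed steps of every class in which two molecules become one (up to 28 non-hydrogen atoms), the middle one of the corrections is +18.1 kcal/mol; four in five stay between +16.0 kcal/mol and +19.8 kcal/mol; where no class is known, the rule by the count of molecules serves: add 18.1 kcal/mol to the electronic reaction energy and keep a margin of 2.1 kcal/mol. That count is mostly of cycloadditions, though, and a whole class of any kind can lie outside its margin, often at about 15 kcal/mol. Narrowed to this class (70 counted steps) the median correction is +16.3 kcal/mol and four in five fall between +15.0 kcal/mol and +16.9 kcal/mol; this step lies over that range. To estimate the reaction energy in free energy of a further step of this class, add 16.3 kcal/mol to its electronic reaction energy and allow a margin of 1.3 kcal/mol, that range's farthest reach from its median, which covers at least four in five of the counted steps; the two margins come from how far the corrections scatter; the error of the level itself is in neither. This step by the count of molecules: -15.0 kcal/mol, against -15.6 kcal/mol from the calculation, a gap of 0.6 kcal/mol, inside the count's margin of 2.1 kcal/mol. The class's rule yields -33.1 kcal/mol plus 16.3 kcal/mol, that is -16.8 kcal/mol, and leaves 1.2 kcal/mol to the computed -15.6 kcal/mol: inside the class's margin of 1.3 kcal/mol; on this step the rule by the count of molecules is the closer of the two; since the class's margin is the longer side of the class's range, a step beyond the end nearer the median can still lie inside that margin.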